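Start with what you can read off the drawing, and look at the groups on and next to the reacting atoms: `C/[N:9]=[C:4](\c1ccc(C2CCC2)cc1)[N:1]=[N+:5]=[N-:2]>>C[n:9]1[c:4](-c2ccc(C3CCC3)cc2)[n:1][n:5][n:2]1`.

As drawn, from left to right, this step is an azide-tetrazole ring closure.

What sits at the reacting atoms? N9 carries a methyl group and a double bond to C4. C4 carries a phenyl ring with a cyclobutyl group at the para position, and it is also bonded to N1 of the azide group. That azide group is a chain of three nitrogens, N1, N5 and N2, with a formal positive charge on N5 and a formal negative charge on the terminal N2.

Which atoms have to meet? The terminal nitrogen of the chain meets the nitrogen that bears the methyl group: N9-N2 forms, and this is the one new bond of the drawing. Which bond breaks? None does. What happens at C4? N9-C4 drops to a single bond, and C4-N1 gains double-bond character.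

What do you see in the product? It holds a five-membered ring of one carbon and four nitrogens. The methyl group stands on a ring nitrogen, and the phenyl ring stands on the ring carbon next to it. The formal charges of the azide group are gone.

Each barrier stands above the reactant at its lowest located minimum; all barriers rest on electronic energies from B3LYP-D3(BJ)/def2-SVP; the structures are the gas-phase ones throughout, and a solvent model is laid on them in single-point calculations. This step's barrier is 13.0 kcal/mol in the gas phase and 12.4 kcal/mol in a conductor-like polarizable continuum model of acetonitrile: the change of medium shifts the barrier by -0.6 kcal/mol. Among the steps counted for the class, 414 in all, eight of ten shifts lie from -1.8 kcal/mol to -0.5 kcal/mol, around a median of -1.2 kcal/mol; this step, itself counted, lies within that span. Turning to a further step of this class, to get the barrier in the conductor-like model of acetonitrile, take 1.2 kcal/mol off the one in the gas phase; the margin that goes with the estimate is 0.7 kcal/mol (so far does the span reach from its median); the margin is on the shift alone, not on how true the continuum model is; the margin of this class is larger than half of its median shift (0.7 kcal/mol against 1.2 kcal/mol): in eight of ten counted steps the barrier shifts the same way, by -1.8 kcal/mol at one end and -0.5 kcal/mol at the other. Taking this step as the case, 13.0 kcal/mol less 1.2 kcal/mol is 11.8 kcal/mol, while the conductor-like model of acetonitrile gives 12.4 kcal/mol, and that leaves 0.6 kcal/mol, inside the margin; the barrier in the gas phase, left as it is, lies just as far from the value computed in the conductor-like model of acetonitrile, 0.6 kcal/mol.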